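Which bonds have to be made and broken in `C[N+:8](C)([O-:9])[CH2:1][C:5]#[C:4]c1ccccc1>>C[N:8](C)[O:9][C:4](c1ccccc1)=[C:5]=[CH2:1]`?

C4-O9 has to be made, and C1-N8 has to be broken. The step drawn here, read from left to right, is a [2,3] shift of propargylamine N-oxides to O-allenyl hydroxylamines.

Take the left side of the arrow. The reactant is a propargylamine N-oxide, and N8 has four neighbours: two methyl groups, O9 and the methylene carbon C1. N8 bears a formal positive charge and O9 a formal negative charge. C1 is joined to the alkyne carbon C5, and C5 is triple-bonded to C4, the carbon that bears the phenyl group. Along this chain, C4 lies two bonds from C1.

Now take the right side. The product is an O-allenyl hydroxylamine, and it has no formal charges. N8 has three neighbours: the two methyl groups and O9. O9 has two neighbours, N8 and C4, and it is this oxygen that links the dimethylamino group to the carbon chain. C4 bears the phenyl group and O9. C5-C1, a single bond in the reactant, rises to a double bond, which makes C1 a terminal methylene group. C4-C5, a triple bond in the reactant, is a double bond in the product. C5 is the middle carbon of the allene.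

Electronic energies in the gas phase are used throughout; one set of geometries, optimised at B3LYP-D3(BJ)/def2-SVP, serves both levels; each reaction energy is taken between the reactant and the product, each at its lowest located minimum. This step's reaction energy is -18.9 kcal/mol at B3LYP-D3(BJ)/def2-SVP and -12.7 kcal/mol at B3LYP-D3(BJ)/def2-TZVP; that is a shift of +6.2 kcal/mol. Within the class, over 36 counted steps, the median shift is +4.8 kcal/mol and eight of ten fall between +4.1 kcal/mol and +6.2 kcal/mol; among those counted, this step lies at the upper end of that span. Given a further step of the class, the estimate of the reaction energy at B3LYP-D3(BJ)/def2-TZVP is the value at B3LYP-D3(BJ)/def2-SVP plus 4.8 kcal/mol, usually to within 1.4 kcal/mol (how far that span reaches from its median); the margin tells how well the one level can stand in for the other in this class, not how accurate either is. Worked on this step, -18.9 kcal/mol plus 4.8 kcal/mol makes -14.1 kcal/mol, where B3LYP-D3(BJ)/def2-TZVP gives -12.7 kcal/mol; the difference, 1.4 kcal/mol, is inside the margin; without the median shift the two values lie 6.2 kcal/mol apart.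

How often such an estimate holds was counted on some computed cases of the class; for further cases it may hold less often.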